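Here is the step as drawn, and your task is to see what sits around the reacting atoms: `C(/C=C/[C@@H]1[C@@H:1]([O:5][C:9](C)=[O:6])[C@H:2](C=C(C)C)OC1=O)/C(=C/CCC1=CC(=O)OC1)C>>[OH:6][C:9](C)=[O:5].C1(=O)O[C:2](=[CH:1][C@H]1/C=C/C/C(C)=C/CCC1COC(C=1)=O)C=C(C)C`. The reactant holds a five-membered lactone ring. Within that ring, C1 carries the acetate through O5, and its neighbour C2 carries H2, the ring oxygen and an isobutenyl group. On its other side, C1 is bonded to the ring carbon that bears the side chain and stands next to the lactone carbonyl. O6 is the carbonyl oxygen of the acetate.

Which bonds must change? O6-H2 forms, while O5-C1 and C2-H2 break. In the drawn products, C1-C2 becomes double, C9-O5 becomes a double bond and C9-O6 turns into a single bond. The reaction is a loss of acetic acid from an acetate.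

What would you expect from these structures? The forecaster reasoned that O5-C1 would stretch ahead of the proton transfer, with partial positive charge on C1 and partial negative charge on the acetate. The forecaster expected a penalty from the neighbours of C1, since the ring oxygen on C2 and the carbon next to the lactone carbonyl should both disfavour that charge. It reasoned that H2 should come off more easily because the new double bond would be conjugated with the alkene and the ring oxygen. It thought that this would pull the transition state towards a more balanced form, with a noticeably stretched carbon-hydrogen bond. The forecaster concluded that the penalty and the help should roughly cancel, with a slight net gain.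

Now, how far apart are the reacting atoms at the saddle point? The optimised structure shows O6-H2 at 1.18 Å and O5-C1 at 1.88 Å and C2-H2 at 1.44 Å in the transition state. For comparison, take an O5-C1 distance of 1.44 Å at the path's start and a C2-H2 distance of 1.09 Å at the reactant end of the path. On the breaking carbon-oxygen bond, the blind forecast of 2.12 Å for O5-C1 at the saddle point ended up 0.24 Å too long. The guess of 1.30 Å for C2-H2 lay 0.14 Å too short.

What about the bonding itself? The bond orders are Wiberg values, taken from GFN2-xTB. The three bonds that form or break show a bond order of 0.49 for O6-H2 at the saddle, a bond order of 0.38 for O5-C1 and a bond order of 0.33 for C2-H2. Turn then to C9 and to C1-C2, which show a bond order of 1.40 for C9-O6, a bond order of 1.48 for C9-O5 and a bond order of 1.31 for C1-C2.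

What is the barrier? Counting starts at the minimum at the start of the path, in gas-phase electronic energy. Both energies and geometries were produced by a neural network potential, OrbMol v2. The potential mimics ωB97M-V/def2-TZVPD. A small network taught on similar steps at the potential's target DFT level corrected the electronic energies. For this step you get a barrier of 55.6 kcal/mol. The blind forecast of 46.0 kcal/mol for the barrier turned out 9.6 kcal/mol too low. The barrier comes from one starting conformer.

And where does the step finish? The calculation closes it with a 9.4 kcal/mol reaction energy between the minima at either end, with the products together as one complex. The electronic energies include no zero-point energy, and a hydrogen moves in this step.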